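`COC(=O)C[C:1](=[CH2:4])[CH2:5][S@@:8](C)=[O:9]>>COC(=O)C[C:1]([CH2:4][O:9][S:8]C)=[CH2:5]`

`CCOC(=O)[C:1](=[CH2:4])[CH2:5][S@:8](C)=[O:9]>>CCOC(=O)[C:1]([CH2:4][O:9][S:8]C)=[CH2:5]`

As drawn, from left to right, either reaction is a [2,3]-sigmatropic rearrangement of an allylic sulfoxide or selenoxide (the Mislow-Evans type).

The single change between the two structures lies at C1: the (methoxycarbonyl)methyl member carries there a methylene group bearing a methyl ester, and the ethoxycarbonyl member carries an ethyl ester whose carbonyl carbon is bonded to C1 directly. Each molecule is an allyl methyl sulfoxide. C1 is the central carbon of the allyl unit, joined by a double bond to the terminal methylene carbon C4 and by a single bond to C5; C5 is bonded to the sulfur S8, which also bears a methyl group and the oxygen O9. In both reactions, C4-O9 forms and C5-S8 breaks. C1-C5 rises to a double bond, C4-C1 drops to a single bond, and S8-O9 drops to a single bond. At the transition state, C4, C1, C5, S8 and O9 form a ring of five atoms. C1 belongs to neither C4-O9 nor C5-S8; it is bonded to the carbon of each, and the changed group sits on this atom, next to both. The products are allyl sulfenate esters: O9 links C4 to S8, S8 keeps its methyl group, C5 is the terminal methylene carbon, and the ester group of each member stands unchanged.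

Gaps of 1.0 kcal/mol or less are left uncalled; the two barriers have one kind of zero: the reactant at its lowest located minimum; the energies in both media rest on the geometries optimised in the gas phase; the barriers are told in electronic energy, all of them at B3LYP-D3(BJ)/def2-SVP.

In the gas phase the calculation gives 15.8 kcal/mol for the (methoxycarbonyl)methyl member and 12.5 kcal/mol for the ethoxycarbonyl member; the ethoxycarbonyl member's is the lower by 3.3 kcal/mol.

For the (methoxycarbonyl)methyl member the barrier in a conductor-like polarizable continuum model of acetonitrile is 18.7 kcal/mol, for the ethoxycarbonyl member it is 14.6 kcal/mol, a gap of 4.1 kcal/mol with the ethoxycarbonyl member as the lower.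

The (methoxycarbonyl)methyl member's barrier moves by +2.9 kcal/mol from the gas phase to the conductor-like model of acetonitrile, the ethoxycarbonyl member's by +2.1 kcal/mol; taken as the ethoxycarbonyl member's barrier less the (methoxycarbonyl)methyl member's, the gap is -3.3 kcal/mol in the gas phase and -4.1 kcal/mol in the conductor-like model of acetonitrile, a move of 0.8 kcal/mol.

Over 156 counted pairs, made of 125 reactions of this class, barriers move by 2.8 kcal/mol in the median, gaps by 0.5 kcal/mol, each taken without its sign; in eight of ten pairs the gap moves by 1.2 kcal/mol at most; where the gap is called in the gas phase, in 86 pairs, the order holds in the conductor-like model of acetonitrile in 73, turns in none and is too close to call in 13; this pair is among those counted.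

If a further pair of this class is in question, the gap in the gas phase carries over to the conductor-like model of acetonitrile as it is, within 1.2 kcal/mol in eight cases of ten; against a gap's 0.5 kcal/mol, a barrier's own median move is 2.8 kcal/mol: twice as much or more; these numbers are on the change of medium alone, not on how true the continuum model is.

This pair's own move of the gap, 0.8 kcal/mol, lies within the 1.2 kcal/mol of eight in ten; and the order stands: the lower barrier is the ethoxycarbonyl member's in the gas phase and in the conductor-like model of acetonitrile.

How often such an estimate holds was counted on some computed cases of the class; for further cases it may hold less often.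

B3LYP-D3(BJ)/def2-SVP puts the gas-phase barriers too low: on the same geometries ωB97M-V/def2-TZVP gives 29.9 kcal/mol for the (methoxycarbonyl)methyl member and 23.7 kcal/mol for the ethoxycarbonyl member.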